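The bonds to make and break come off this drawing: `c1ccc(/[CH:4]=[CH:8]/C(c2oc(cc2)C)=O)c(c1)Cl.[CH:7]1=[CH:3]C[CH:5]=[CH:2]1.c1cc(ccc1)Nc1c(=O)c(c1Nc1ccccc1)=O>>c1ccc(c(c1)Cl)[C@@H:4]1[C@@H:8](C(=O)c2oc(cc2)C)[C@@H:5]2C[C@H:3]1[CH:7]=[CH:2]2.c1(=O)c(c(Nc2ccccc2)c1=O)Nc1ccccc1`. C4-C3 has to form. C8-C5 has to form. No bond drawn breaks outright. C8-C4 turns into a single bond. C3-C7 falls to a single bond, and C2-C5 does too. C7-C2 becomes a double bond. Read left to right, the step is a Diels-Alder reaction of an unsaturated carbonyl compound with a squaramide beside it.

Now the neighbours. C8 carries the carbonyl group, and beyond that group stands the methylfuran ring. C4 carries the chlorophenyl ring. A methylene carbon links C3 and C5 in the cyclopentadiene. The diphenylsquaramide appears on both sides of the arrow in the same drawn form.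

That leaves me with open questions. C4 and C8 carry different groups, so do C4-C3 and C8-C5 look alike at the transition state? How far apart are those carbons there? How much double-bond character do the old double bonds keep? How large is the barrier?

I fix my terms before I answer. A word on them: GFN2-xTB provided the Wiberg bond orders. The energies and coordinates were taken from OrbMol v2, a neural network potential. The potential imitates ωB97M-V/def2-TZVPD. A small network taught on related steps at the potential's target DFT level corrected both geometries and energies.

Distances come next. The transition state shows 2.03 Å for C4-C3 and 2.43 Å for C8-C5. For comparison, the product has C4-C3 of length 1.57 Å at the product end and C8-C5 measuring 1.58 Å at the product end.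

I go back to the saddle point for the bond orders. The new links carry a bond order of 0.41 for C4-C3 in the transition structure and a bond order of 0.20 for C8-C5. The alkene of the substrate shows a bond order of 1.38 for C8-C4. The cyclopentadiene ring shows a bond order of 1.39 for C3-C7, a bond order of 1.40 for C7-C2 and a bond order of 1.51 for C2-C5.

That is the geometry done. Energy is next.

Now to the convention: counting starts at the reactant-side minimum, with gas-phase electronic energy; at the start of the path the molecules form a single complex.

How high is the climb? The calculation gives a barrier of 16.4 kcal/mol. Where does the step finish? The computed balance of the step is a -20.5 kcal/mol reaction energy, between the minima at either end, with the products together as one complex. The start is one located arrangement of the partners, in one conformer, which need not be the lowest. The drawing leaves out a hydrogen bond from a hydrogen on nitrogen of the diphenylsquaramide to a carbonyl oxygen (two bonds from C8), present at all three points. A hydrogen bond that is not drawn joins another hydrogen on nitrogen of the diphenylsquaramide to a carbonyl oxygen (two bonds from C8) at all three points. The carbonyl group on the alkene lies under the diene (endo), and the other approach is not told here.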